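Here is the drawing, and I read it from left to right: `COC[C:4](=[O:6])[Si:8](C)(C)C>>COC[C:4][O:6][Si:8](C)(C)C`. The step drawn here, read from left to right, is a 1,2-shift of silicon from carbon to oxygen in an acylsilane.

The forecaster thought first of the right-hand side and pictured a carbene there. A carbene should lie high in energy against a closed-shell carbonyl. The forecaster reasoned that silicon would tolerate five coordination on the way across. It reasoned too that the silicon-oxygen bond gained should be much stronger than the silicon-carbon bond lost. Donation from the oxygen lone pair should ease the carbene, but the carbene should stay high all the same. The forecaster concluded that the product would lie well above the reactant. The forecaster argued that the transition state would therefore resemble the product. It concluded that the transition state would be late. Si8-O6 should be largely made at that point. Si8-C4 should already be stretched well past its normal length. The forecaster guessed a figure for the barrier and a distance for each of these two bonds.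

Now I go back to the drawing myself. On the left, C4 carries the methoxymethyl group, O6 and Si8. Si8 bears three methyl groups on both sides. On the right, Si8 is bonded to O6, and C4 keeps only the methoxymethyl group and O6. So Si8-O6 forms, Si8-C4 breaks, and C4-O6 drops to a single bond. I settle that and move on.

Energies come next. Energies are given in electronic energy at ωB97M-V/def2-TZVP//B3LYP-D3(BJ)/def2-SVP in the gas phase, unless something else is named, and a barrier is counted from the reactant at its lowest located minimum.

What separates the two sides? The calculation sets a reaction energy of 24.5 kcal/mol in electronic energy between the separate, relaxed molecules of the two sides at ωB97M-V/def2-TZVP//B3LYP-D3(BJ)/def2-SVP in the gas phase between them.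

Is there a true saddle point on the way? The optimised structure has a single imaginary frequency of 191i cm-1. Along the path the bonds change in one stage.

How high is that saddle point? The climb comes out as a barrier in electronic energy above the reactant at its lowest located minimum at ωB97M-V/def2-TZVP//B3LYP-D3(BJ)/def2-SVP in the gas phase that comes to 32.1 kcal/mol. The blind forecast of 30.0 kcal/mol for the barrier in electronic energy above the reactant at its lowest located minimum at ωB97M-V/def2-TZVP//B3LYP-D3(BJ)/def2-SVP in the gas phase was 2.1 kcal/mol too low.

I take the new bond now. It settles at the right-hand end with Si8-O6 at 1.75 Å at the product end of the path. The saddle point has Si8-O6 at 1.89 Å at the transition state. The forecast of 1.92 Å for Si8-O6 was 0.03 Å too long, which counts as a hit.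

Now the old bond. The left-hand end gives Si8-C4 at 1.95 Å at the reactant end of the path. The saddle point has Si8-C4 at 2.04 Å at the transition state. The forecast of 2.25 Å for Si8-C4 was 0.21 Å too long.

How far have the bonds come? I need one definition for that. The bond orders are of Wiberg's kind, in the IAO basis and the charges are IAO charges, at B3LYP-D3(BJ)/def2-SVP.

I read the three bonds side by side. The saddle point carries an Si8-O6 bond order of 0.39 at the transition state, an Si8-C4 bond order of 0.48 and a C4-O6 bond order of 1.62.

I look at the atoms in pairs of charges. For Si8 I note a charge of 1.03 e on Si8 at the reactant end of the path, and then a charge of 1.23 e on Si8 at the transition state. For O6 I note a charge of -0.38 e on O6 at the reactant end of the path, and then a charge of -0.46 e on O6 at the transition state. For C4 I note a charge of 0.11 e on C4 at the reactant end of the path, and then a charge of 0.04 e on C4 at the transition state.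

Last comes the position of the saddle point on the path. Si8-O6 stands at 57% of its change in bond order, and Si8-C4 stands at 43% of its change in bond order. On average the two forming and breaking bonds stand at 50% of their change in bond order. I add a synchronicity of 0.86 at the transition state. The blind forecast that the transition state would be late does not hold: this is a central transition state.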